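What can be taken from the drawing alone, before any energy is trusted? The 2-fluorophenyl member is `O=[c:8]1[o:3][c:1](-c2ccccc2F)[n:6][n:2]1C1CC1`. Its ring runs C1, O3, C8, N2, N6, with the aryl group on C1, a carbonyl oxygen on C8 and a cyclopropyl group on N2. The 3-fluorophenyl member is `O=[c:8]1[o:3][c:1](-c2cccc(F)c2)[n:6][n:2]1C1CC1`, and the one change is the place of the fluorine: meta to the aryl carbon bonded to C1, where the other member has it ortho. The step as drawn is `O=[c:8]1[o:3][c:1](-c2ccccc2F)[n:6][n:2]1C1CC1>>O=[C:8]=[O:3].Fc1ccccc1[C:1]#[N+:6][N-:2]C1CC1`. Two bonds break, C1-O3 and N2-C8. C8 and O3 leave in carbon dioxide, while C1, N6 and N2 stay joined in a chain that carries the aryl and cyclopropyl groups. The fluorine stands on no reacting atom. The aryl group sits on C1, and the fluorine is removed from C1 by the carbons of that aryl ring.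

What could a fluorine so placed do to the step? The forecaster reasoned that donation from the aryl group into C1 would help and that withdrawal would hinder. It argued that the nearer ortho fluorine would withdraw more strongly but that it would also donate into the ipso carbon. A meta fluorine would withdraw with no such path of donation. The forecaster concluded that these two pictures would roughly cancel. The forecaster also reasoned that an ortho fluorine would raise the reactant's energy slightly beside O3 or N6, and that this penalty would be relieved in the transition state. The forecaster expected the two barriers to come out about the same, with the 2-fluorophenyl member slightly lower.

The level is ωB97M-V/def2-TZVP//B3LYP-D3(BJ)/def2-SVP in the gas phase, the energies are given in electronic energy and a barrier is counted from the minimum at the reactant end of the path, unless something else is named. The blind forecast that the two barriers would come out about the same does not hold: the barrier in electronic energy above the minimum at the reactant end of the path at ωB97M-V/def2-TZVP//B3LYP-D3(BJ)/def2-SVP in the gas phase for the 2-fluorophenyl member, 59.9 kcal/mol, is lower than that for the 3-fluorophenyl member, 62.4 kcal/mol. On the size of the gap, the blind forecast of 0.6 kcal/mol for the gap between the two barriers in electronic energy above the minimum at the reactant end of the path at ωB97M-V/def2-TZVP//B3LYP-D3(BJ)/def2-SVP in the gas phase came out 1.9 kcal/mol too small. Set member against member, the barrier in electronic energy above the minimum at the reactant end of the path at ωB97M-V/def2-TZVP//B3LYP-D3(BJ)/def2-SVP in the gas phase of the 2-fluorophenyl member lies 2.5 kcal/mol below that of the 3-fluorophenyl member.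

A barrier alone does not say what the bonds are doing at the top, so each breaking bond has to be examined in each member. Bond orders are Wiberg bond orders in the IAO basis, at B3LYP-D3(BJ)/def2-SVP. At the transition state of the 2-fluorophenyl member, C1-O3 is further along than N2-C8. Turning to the other member, C1-O3 is further along than N2-C8 at the transition state of the 3-fluorophenyl member. Where on the path do these two saddle points stand? The transition state is late in both members. And what of the distances and the evenness of the change? The two members are about the same in the C1-O3 distance, the N2-C8 distance, the mean share of their change in bond order that the two breaking bonds have made and the synchronicity, all at the transition state.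

Where does the step end? The reaction energy in electronic energy between the minima at the two ends of the path at ωB97M-V/def2-TZVP//B3LYP-D3(BJ)/def2-SVP in the gas phase for the 2-fluorophenyl member, 46.1 kcal/mol, is lower than that for the 3-fluorophenyl member, 47.7 kcal/mol.

One check remains: does the gap depend on the energy level, or does it appear at the level of the geometries too? There the calculation has a 53.5 kcal/mol barrier in electronic energy above the minimum at the reactant end of the path at B3LYP-D3(BJ)/def2-SVP in the gas phase for the 2-fluorophenyl member. Beside it stands a 55.7 kcal/mol barrier in electronic energy above the minimum at the reactant end of the path at B3LYP-D3(BJ)/def2-SVP in the gas phase for the 3-fluorophenyl member.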